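`C=C(c1ccc(C(F)(F)F)cc1)/[CH:9]=[CH:5]\[CH:2]=[CH:3]/[CH3:4]>>C=C(c1ccc(C(F)(F)F)cc1)[CH2:9]/[CH:5]=[CH:2]\[CH:3]=[CH2:4]`

`C=C(F)/[CH:9]=[CH:5]\[CH:2]=[CH:3]/[CH3:4]>>C=C(F)[CH2:9]/[CH:5]=[CH:2]\[CH:3]=[CH2:4]`

The two reactions drawn here belong to one class: read from left to right, each is a [1,5]-sigmatropic hydrogen shift.

The single change between the two structures is one group on one carbon atom: the 4-(trifluoromethyl)phenyl member carries there a benzene ring with a trifluoromethyl group opposite its point of attachment, and the fluoro member carries a fluorine atom. The rest of the two reactants is identical. Each is an open chain of seven carbon atoms with three conjugated double bonds, a methylene group at one end and a methyl group, whose carbon is C4, at the other. From the methylene end the chain runs to the unlabelled carbon that bears the changed group, then through C9, C5, C2 and C3 to C4. The double bonds join the methylene carbon to the unlabelled carbon, C9 to C5, and C2 to C3. In both reactions H4 moves along the chain from C4 to C9: H4-C4 breaks and H4-C9 forms. C4-C3 and C2-C5 each rise to a double bond, and C3-C2 and C5-C9 each drop to a single bond. The changed group sits on a carbon directly bonded to C9, the atom that gains H4, and that carbon itself neither gains nor loses a bond. In each product, C4 is a terminal methylene carbon, the double bonds between C3 and C4 and between C5 and C2 form a conjugated pair, and C9 separates this pair from the double bond next to the changed group.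

The barriers are given in electronic energy, all of them at B3LYP-D3(BJ)/def2-SVP; the energies in both media rest on the geometries optimised in the gas phase; both members' barriers are counted from the reactant at its lowest located minimum; a gap is called only where it is larger than 1.0 kcal/mol.

The barriers in the gas phase are 37.9 kcal/mol for the 4-(trifluoromethyl)phenyl member and 40.0 kcal/mol for the fluoro member; the gap is 2.1 kcal/mol, and the lower barrier is the 4-(trifluoromethyl)phenyl member's.

In a conductor-like polarizable continuum model of acetonitrile, the 4-(trifluoromethyl)phenyl member has a barrier of 38.2 kcal/mol and the fluoro member one of 40.5 kcal/mol, a gap of 2.3 kcal/mol with the 4-(trifluoromethyl)phenyl member as the lower.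

The 4-(trifluoromethyl)phenyl member's barrier moves by +0.3 kcal/mol from the gas phase to the conductor-like model of acetonitrile, the fluoro member's by +0.5 kcal/mol; the gap, the fluoro member's barrier less the 4-(trifluoromethyl)phenyl member's, goes from +2.1 kcal/mol to +2.3 kcal/mol: a move of 0.2 kcal/mol.

Among 155 counted pairs that 114 reactions of the class form, the median size of a barrier's move is 0.4 kcal/mol, that of a gap's move 0.2 kcal/mol; 0.6 kcal/mol or less is the move of eight gaps in ten; of the 61 pairs whose gap is called in the gas phase, the order in the conductor-like model of acetonitrile is the same in 56, the reverse in none and too close to call in 5; this pair is among those counted.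

Where a further pair of the class comes in, take the gap in the gas phase as the estimate of the gap in the conductor-like model of acetonitrile, usually to within 0.6 kcal/mol; the barriers themselves move at least twice as far: 0.4 kcal/mol in the median against 0.2 kcal/mol; none of these numbers says how accurate the continuum model is.

With 0.2 kcal/mol, the move of this pair's gap lies within the allowance of 0.6 kcal/mol; the pair's order holds: the 4-(trifluoromethyl)phenyl member has the lower barrier in the gas phase and in the conductor-like model of acetonitrile.

How often such an estimate holds was counted on some computed cases of the class; for further cases it may hold less often.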